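`CC[C:7]#[N+:3][N-:6]C.N#CC[N:4]=[CH2:5]`

Notes to self on this one. The ring where the bonds change has five atoms, C7, N3, N6, C5 and N4, and the step as drawn is `CC[C:7]#[N+:3][N-:6]C.N#CC[N:4]=[CH2:5]>>CC[C:7]1=[N:3][N:6](C)[CH2:5][N:4]1CC#N`.

The step drawn here, read from left to right, is a 1,3-dipolar cycloaddition of a nitrile imine to an imine.

Partner A is `CC[C:7]#[N+:3][N-:6]C`, which bears N3, N6 and C7, and partner B is `[CH2:5]=[N:4]CC#N`, which bears N4 and C5.

Reading the drawing: two bonds have to form, C7-N4 and N6-C5. C7-N3 is drawn triple on the left and double on the right. N4-C5 drops to a single bond. Formal charges sit on N3, plus, and N6, minus, and the product has neither.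

Now the neighbours. C7 carries the ethyl group and N6 the methyl group. N4 carries a methylene with the cyano group on it, and C5 is a bare methylene end. Each new bond therefore joins one end of partner A to one end of partner B.

Three things are open. How long are the new bonds at the saddle point, and how far has each one come? Which partner hands electrons to which? How high is the climb, and where does the path end?

Start with geometry. The saddle point shows lengths of 2.32 Å for C7-N4 and 2.11 Å for N6-C5 at the transition state. For scale, the finished ring has C7-N4 measuring 1.41 Å at the product end of the path and N6-C5 measuring 1.46 Å.

By bond order is meant the Wiberg bond order in the IAO basis, by charge the IAO charge, at B3LYP-D3(BJ)/def2-SVP. In those terms, the bond order of C7-N4 at the transition state, 0.23, is smaller than that of N6-C5, 0.34. The bonds already in place carry a C7-N3 bond order of 2.17 at the transition state, an N4-C5 bond order of 1.63 and an N3-N6 bond order of 1.32. As for the way covered, C7-N4 has covered 21% of the way to its product bond order, and N6-C5 has covered 34% of the way to its product bond order. On average the two forming bonds stand at 27% of their change in bond order.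

Where does that put the saddle point, and does an intermediate lie on the way? The path runs in one stage, and this is an early transition state.

Next, the direction of electron flow. The drawing leaves both directions open, and the frontier orbitals offer two gaps to compare. The gap from the HOMO of partner A to the LUMO of partner B at B3LYP-D3(BJ)/def2-SVP, 4.5 eV, is smaller than the gap from the HOMO of partner B to the LUMO of partner A at B3LYP-D3(BJ)/def2-SVP, 7.5 eV. Does charge really move at the saddle point? Partner A has given up 0.15 e of charge at the transition state, and partner B has taken up 0.15 e of charge at the transition state. One atom to check is N4, the atom of partner B that ends up on C7: the calculation has N4 with a charge of -0.25 e at the reactant end of the path and N4 with a charge of -0.34 e at the transition state.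

Now the energies. What follows is electronic energy at ωB97M-V/def2-TZVP on geometries from B3LYP-D3(BJ)/def2-SVP in the gas phase wherever nothing else is named, with each barrier counted from the complex of the two partners. For the climb to the saddle point, the calculation finds a barrier in electronic energy above the complex of the two partners at ωB97M-V/def2-TZVP//B3LYP-D3(BJ)/def2-SVP in the gas phase that comes to 10.5 kcal/mol.

Where the ring is finished, the step stands at a -56.4 kcal/mol reaction energy in electronic energy between the minima at the two ends of the path at ωB97M-V/def2-TZVP//B3LYP-D3(BJ)/def2-SVP in the gas phase.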